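`C[c:8]1[n:6][n:2][n:9](-c2ccc(C(=O)C(F)(F)F)cc2)[n:7]1`

Bonds to make in this step: none, as drawn. Bonds to break: C8-N6 and N9-N2, both of them ring bonds, and the ring opens when they go.

The reactant, with its labels, is `C[c:8]1[n:6][n:2][n:9](-c2ccc(C(=O)C(F)(F)F)cc2)[n:7]1`. Its core is a five-membered ring of four nitrogens and one carbon, and it carries no formal charges as drawn. Going round the ring: C8, N6, N2, N9, N7, and back to C8. C8 is the one ring carbon and bears a methyl group. N9 bears an aryl group and is bonded to N2 and N7 in the ring. N2, N6 and N7 bear no substituent.

The aryl group is a benzene ring with a trifluoroacetyl group para to N9: a ring carbon bears the carbonyl carbon, and the carbonyl carbon bears a trifluoromethyl group.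

Two products come out of the one reactant. N2 and N6 leave as dinitrogen, `N#N`, drawn with a triple bond between the two atoms. Everything else stays in one open chain, `C[C:8]#[N+:7][N-:9]c1ccc(C(=O)C(F)(F)F)cc1`. Reading along that chain: the methyl group on C8, a triple bond from C8 to N7, then N7 bonded to N9, then N9 bonded to the aryl ring. C8 and N7 are neighbours in the reactant ring, and they are the triply bonded pair in the chain. N7 has a formal positive charge and N9 a formal negative charge.

The substituents keep their places: the methyl group is on C8 at both ends of the reaction, the aryl group is on N9 at both ends, and the trifluoroacetyl group is still para to N9 in the chain.

This reaction's class has a card, which rests on 39 reactions of our own computing; each is, as drawn, a loss of dinitrogen from a 2,5-disubstituted tetrazole to a nitrile imine, and has a path that joins its two ends; all of them have an acceptor group, an alkyl group or a substituted alkyl group as their varied group; the card was counted without this reaction, of which the same holds. At ωB97M-V/def2-TZVP//B3LYP-D3(BJ)/def2-SVP in the gas phase, all energies are electronic; a barrier counts from the minimum at the reactant end of the path. On the card the middle eight tenths of the barriers run from 45.7 kcal/mol to 52.9 kcal/mol, around a median of 51.5 kcal/mol: that median is the estimate for this reaction. The card's test on itself: each member is left out in turn and given the median of the others; the mean absolute error is 2.3 kcal/mol, and 79% of the estimates lie within two kcal/mol. For this reaction the calculation gives a barrier of 44.1 kcal/mol. This barrier lies under the lower end of the span in which eight of ten of the card's barriers lie. The estimate came out 7.4 kcal/mol too high, a miss larger than the card's mean error of 2.3 kcal/mol. At the saddle point, C8-N6: between 1.78 Å and 1.83 Å in eight of ten of the card's reactions, 1.81 Å in their median, which is the estimate, 1.77 Å in the calculation, 0.04 Å apart; N9-N2: between 2.13 Å and 2.26 Å in eight of ten of the card's reactions, 2.16 Å in their median, which is the estimate, 2.20 Å in the calculation, 0.04 Å apart. By how far its bonds have changed, this is a late transition state.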